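`CC[C:2]#[N+:9][CH2-:7].c1cncc([C:6]#[CH:3])c1>>CC[C:2]1=[N:9][CH2:7][C:6](c2cccnc2)=[CH:3]1`

`CC[C:2]#[N+:9][CH2-:7].CS[C:6]#[CH:3]>>CC[C:2]1=[N:9][CH2:7][C:6](SC)=[CH:3]1`

Taken from left to right as drawn, each of the two reactions is a 1,3-dipolar cycloaddition of a nitrile ylide to an alkyne.

Same in both: the nitrile ylide on the left, with its ethyl group on C2, formal plus charge on N9 and formal minus charge on the methylene end C7. Its partner in each case is an alkyne, with a hydrogen on C3 and the varied group on C6. The right-hand side of each member is one neutral molecule. That molecule contains a five-membered ring. Two bonds exist on the right that are absent on the left, the same two in both members: C2-C3 and C7-C6. Nothing that links two atoms on the left is gone on the right. C3-C6 is drawn triple on the left and double on the right. The ylide's carbon-nitrogen triple bond likewise appears as a double bond in the ring. The one changed group is the substituent on C6. In the 3-pyridyl member it is the pyridine ring, attached through a ring carbon; in the methylthio member it is the methylthio group, attached through sulfur. On the left, that group sits on an alkyne carbon. On the right, it sits on a ring carbon, bonded to C7 and double-bonded to C3. On both sides, then, it stands directly on an atom whose bonds change.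

The same structures, those optimised at B3LYP-D3(BJ)/def2-SVP, are used at both levels; neither the kind of energy nor the medium changes: each number is an electronic reaction energy in the gas phase; one definition serves both members: right-hand side less left-hand side, taken between the separate, relaxed molecules of the two sides; reaction energies are ranked with their signs, the more negative being the lower, and not ranked at 1.0 kcal/mol or less apart.

At M06-2X/def2-TZVP the reaction energy of the 3-pyridyl member is -92.9 kcal/mol and that of the methylthio member -95.8 kcal/mol; the difference comes to 2.9 kcal/mol, and the lower value belongs to the methylthio member.

Taken at ωB97M-V/def2-TZVP, the reaction energy is -97.4 kcal/mol in the 3-pyridyl member's case and -100.1 kcal/mol in the methylthio member's; the two differ by 2.7 kcal/mol, with the methylthio member the lower.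

The difference, the methylthio member's reaction energy less the 3-pyridyl member's, is itself a reaction energy: that of a formal exchange, the methylthio member's reaction run forwards and the 3-pyridyl member's run backwards.

As the level changes, the 3-pyridyl member's reaction energy shifts by -4.5 kcal/mol, the methylthio member's by -4.3 kcal/mol: the difference goes from -2.9 kcal/mol to -2.7 kcal/mol, a change of 0.2 kcal/mol.

In this class, where 330 pairs of 305 reactions are counted, the median shift of a reaction energy is 4.7 kcal/mol in size, the median change of a difference 0.2 kcal/mol; eight in ten differences change by 0.5 kcal/mol or less; of 187 pairs with a lower member at M06-2X/def2-TZVP, that member is still the lower at ωB97M-V/def2-TZVP in 174, the other one in none, and the call is too close in 13; the pairs counted for the class include this pair.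

If a pair is a new one of this class, no correction is applied: the difference at M06-2X/def2-TZVP is taken over at ωB97M-V/def2-TZVP, and eight times out of ten that misses by 0.5 kcal/mol or less; of the 187 ranked pairs the ranking survives in 174; single reaction energies are shifted at least twice as much, 4.7 kcal/mol against 0.2 kcal/mol in the median; whether either level is right in itself, these counts do not say.

The rule, applied to this pair, misses by 0.2 kcal/mol, within the 0.5 kcal/mol allowed; the methylthio member stays the lower member, at M06-2X/def2-TZVP and at ωB97M-V/def2-TZVP.

How often such an estimate holds was counted on some computed cases of the class; for further cases it may hold less often.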